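On the left of `COC(=O)Oc1ccc([N:1]2[CH2:4][C:5]2(C#N)C#N)cc1>>COC(=O)Oc1ccc([N+:1](=[CH2:4])[C-:5](C#N)C#N)cc1`, C5 carries two cyano groups, C4 is a methylene carbon bearing two hydrogens, and N1 carries an aryl group. These three atoms make up a three-membered ring, with N1 bonded to both carbons and C4 bonded to C5. The aryl group is a benzene ring attached to N1 through one ring carbon. The ring carbon para to that attachment bears an oxygen, and this oxygen links the benzene ring to a carbonate group, whose second single-bonded oxygen carries a methyl group. The reactant is a neutral molecule with single bonds at every atom of the three-membered ring, and it has no formal charge on any atom as drawn. One molecule enters the step and one leaves it, with the same atoms, so the reaction as drawn is an isomerisation. In this step C5-C4 breaks and the three-membered ring opens. N1-C4 rises to a double bond, which makes C4 a methylene end in the open-chain product. N1 now bears a formal positive charge and C5 a formal negative charge, and these two charged atoms are neighbours.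

This reaction's class has a card (the numbers of one class's reactions, counted together), which rests on 49 reactions of our own computing; each is, as drawn, a ring opening of an aziridine to an azomethine ylide; without exception they start from an aziridine-2,2-dicarbonitrile with an aryl or hetaryl group on nitrogen. A barrier counts from the minimum at the reactant end of the path; all energies are electronic, at ωB97M-V/def2-TZVP//B3LYP-D3(BJ)/def2-SVP in the gas phase. The card's median barrier is 32.6 kcal/mol, and eight of ten of its barriers lie between 32.1 kcal/mol and 33.5 kcal/mol. On its own members, one left out at a time, the card's estimate errs by 0.6 kcal/mol on the mean and stays within two kcal/mol for 98% of them. Without this reaction in the count the card's median, its estimate, is 32.6 kcal/mol. This reaction's calculated barrier is 32.4 kcal/mol. This reaction's barrier falls inside the span of eight of ten of the card's barriers. 0.2 kcal/mol too high: so the estimate came out, a miss smaller than the card's mean error of 0.6 kcal/mol. At the saddle point, C5-C4 spans 2.00 Å to 2.02 Å over the card's middle eight tenths, is estimated at 2.01 Å and calculated at 2.00 Å.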